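Start with what the forecaster could see, and what it could not. It had the two structures, the bonds that change, the level and the medium; it had no number from the calculation. You get the same view, so here is the reaction: `O=[C:6]([C:9]#[CH:8])[NH2:3]>>O=[C:6]=[C:9]=[CH:8][NH2:3]`.

What can you read off the drawing? On the left, N3 is bonded to the carbonyl carbon C6, C6 is bonded to C9, and C9 is joined by a triple bond to the terminal carbon C8. On the right, N3 stands on C8, and the oxygen, C6, C9 and C8 form a cumulated chain. So N3-C8 forms and N3-C6 breaks, and the nitrogen travels from one end of the three-carbon chain to the other.

What should that cost? The forecaster pictured a bridged saddle point with N3 roughly midway between C6 and C8. It reasoned that both nitrogen-carbon distances would be stretched well beyond normal single bonds, with N3-C8 somewhat shorter than N3-C6. The forecaster argued that the linear alkyne at C9 would have to bend sharply and that the stabilisation of the amide would have to be given up. It thought the nitrogen lone pair could not reach good overlap with both ends at once. It also reasoned that the carbonyl oxygen would anchor N3 to C6. The forecaster concluded that all of this would go into the barrier, with nothing in the molecule to offer relief. It judged the product to be less stable than the amide, and it inferred that the saddle point should lean toward the product, on the late side.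

Now to the calculation, and to energy. Energies are given in electronic energy at B3LYP-D3(BJ)/def2-SVP in the gas phase, unless something else is named, and a barrier is counted from the minimum at the reactant end of the path. How high is the climb? The calculation gives a barrier in electronic energy above the minimum at the reactant end of the path at B3LYP-D3(BJ)/def2-SVP in the gas phase that comes to 66.2 kcal/mol. The blind forecast of 60.0 kcal/mol for the barrier in electronic energy above the minimum at the reactant end of the path at B3LYP-D3(BJ)/def2-SVP in the gas phase lies 6.2 kcal/mol under the calculated value. The step as a whole comes with a reaction energy in electronic energy between the minima at the two ends of the path at B3LYP-D3(BJ)/def2-SVP in the gas phase that comes to -4.3 kcal/mol. And how does the path run? The path runs in two stages through a single transition state, with no minimum between them.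

Take the bond that forms. For reference, the computed structure holds N3-C8 measuring 1.35 Å at the product end of the path. Against that stands N3-C8 measuring 1.88 Å at the transition state. The forecast of 1.90 Å for N3-C8 is 0.02 Å longer than the calculated value and counts as a hit.

Now the bond that breaks. Here you have N3-C6 measuring 1.36 Å at the reactant end of the path, and then N3-C6 measuring 1.57 Å at the transition state. The forecast of 2.00 Å for N3-C6 is 0.43 Å longer than the calculated value.

What moves in the crossing itself? The computed structure has a single imaginary frequency of 503i cm-1. Of the stretching of the two forming and breaking bonds in the imaginary mode, N3-C8 makes up 95%.

Next, the electrons. Charges are IAO charges and bond orders are Wiberg bond orders in the IAO basis. What do the two nitrogen-carbon bonds look like? You find N3-C8 with a bond order of 0.51 at the transition state and N3-C6 with a bond order of 0.82. The carbon chain shows C9-C8 with a bond order of 2.14 and C6-C9 with a bond order of 1.04.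

How far have the bonds come? N3-C8 has made 37% of its change in bond order, and N3-C6 has made 34% of its change in bond order. The two forming and breaking bonds have made 36% of their change in bond order on average, with a synchronicity of 0.96 at the transition state.

That leaves the look of the saddle as a whole. The blind forecast that the transition state would be late does not hold: the saddle point is early.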